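The forecaster had the drawn structures and the bonds that change to go on, and not one number from the calculation: no energy, no distance, no bond order. The reaction as drawn is `C/[C:2]([N:3]=[C:8](N)N)=[C:6](/C)N>>C[C:2]1=[N:3][C:8](N)(N)[C:6]1(C)N`. C2 carries a methyl group, is double-bonded to C6 and is joined by a single bond to N3. Next along the chain, N3 is double-bonded to C8, which bears two amino groups. C6 bears a methyl group and an amino group. In the product C8 is bonded to C6, so a four-membered ring closes through C6, C2, N3 and C8. C8-C6 is the new bond. C2-C6 drops to a single bond, C8-N3 drops to a single bond, and C2-N3 rises to a double bond. C6 and C8 end with four single bonds each, and the one double bond left in the product is C2-N3.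

From these drawings the forecaster reasoned that the open chain would be heavily delocalized, with the amino groups and both double bonds reinforcing one another. The forecaster argued that closure should largely destroy that delocalization. It thought the small ring would add a further cost. The forecaster concluded that the closure would be strongly uphill. The forecaster reasoned that a closure of that kind should have its transition state far along the path, with the forming bond already fairly short. The barrier should then pay for both the lost conjugation and the ring being built. The forecaster concluded with a figure for the barrier, a figure for the C8-C6 distance and a clearly late transition state.

Now to the energies. Unless something else is named, an energy here is an electronic energy at ωB97M-V/def2-TZVP on geometries from B3LYP-D3(BJ)/def2-SVP in the gas phase, and a barrier is counted from the minimum at the reactant end of the path. The path has a single stage. Closing the ring comes with a 15.4 kcal/mol reaction energy in electronic energy between the minima at the two ends of the path at ωB97M-V/def2-TZVP//B3LYP-D3(BJ)/def2-SVP in the gas phase. The climb itself comes out as a barrier in electronic energy above the minimum at the reactant end of the path at ωB97M-V/def2-TZVP//B3LYP-D3(BJ)/def2-SVP in the gas phase that comes to 45.3 kcal/mol. The blind forecast of 42.0 kcal/mol for the barrier in electronic energy above the minimum at the reactant end of the path at ωB97M-V/def2-TZVP//B3LYP-D3(BJ)/def2-SVP in the gas phase lies 3.3 kcal/mol under the calculated value.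

The distance across the new ring is the next question. The optimised structures have C8-C6 at 1.59 Å at the product end of the path and C8-C6 at 2.10 Å at the transition state. The forecast of 2.05 Å for C8-C6 is 0.05 Å shorter than the calculated value and counts as a hit.

Charges are IAO charges and bond orders are Wiberg bond orders in the IAO basis, at B3LYP-D3(BJ)/def2-SVP. For the carbon bearing the two amino groups the calculation has 0.36 e on C8 at the reactant end of the path and 0.30 e on C8 at the transition state. Its partner in the new bond shows 0.05 e on C6 at the reactant end of the path and 0.04 e on C6 at the transition state. The new link reaches a C8-C6 bond order of 0.40, and C8-C6 has covered 43% of the way to its product bond order. The three bonds that shift in order stand at a C2-C6 bond order of 1.20, a C2-N3 bond order of 1.54 and a C8-N3 bond order of 1.19. As for where on the path this structure sits, the blind forecast that the transition state would be late does not hold: the transition state is central.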